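Start with the groups on the reacting atoms, straight off the drawing: `C[Si](C)(C)O[C:9]1=[C:1](C(F)(F)F)[O:4][C:5](=[O:7])[C:3]1=[O:6]>>C[Si](C)(C)O[C:9]([C:1](C(F)(F)F)=[O:4])=[C:3]=[O:6].[C-:5]#[O+:7]`. C9 carries a trimethylsilyloxy group, bonded through its oxygen, and C1 carries a trifluoromethyl group. C3 and C5 are both carbonyl carbons, with O6 on C3 and O7 on C5. O4 has no substituent of its own: it is the ring oxygen, bonded to C1 and C5. The silicon with its three methyl groups stays one oxygen away from C9, and the three fluorines are on the carbon attached to C1. Neither group has a bond that changes in this step.

The reactant, `C[Si](C)(C)O[C:9]1=[C:1](C(F)(F)F)[O:4][C:5](=[O:7])[C:3]1=[O:6]`, is a five-membered ring of C9, C1, O4, C5 and C3: four carbons and one oxygen, with a double bond between C9 and C1 and the two carbonyl carbons next to each other.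

As drawn, from left to right, this step is a loss of carbon monoxide from a furan-2,3-dione to an alpha-oxoketene.

Now the bonds. Two bonds break, both at C5: O4-C5 and C5-C3. That cuts C5 out of the ring, and it goes off with O7 as `[C-:5]#[O+:7]`, drawn with a formal minus on C5 and a formal plus on O7. C5-O7 rises to a triple bond.

What stays behind is an open chain, `C[Si](C)(C)O[C:9](=[C:3]=[O:6])[C:1](=[O:4])C(F)(F)F`. Reading along it: O4-C1 rises to a double bond, so C1 is now a ketone carbon holding the trifluoromethyl group. C9-C1 drops to a single bond. C3-C9 rises to a double bond, and C3 is now the central carbon of the ketene, with C9 on one side and O6 on the other.

Quick bookkeeping, atom by atom. C9 has the silyloxy oxygen, C1 and C3 as neighbours on both sides of the arrow. C1 keeps C9, O4 and the trifluoromethyl carbon. C3 loses C5 and keeps C9 and O6. O4 loses C5 and keeps C1. One molecule goes in, two come out, and every atom is accounted for.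

So the question for this step: how far have O4-C5 and C5-C3 come at the saddle point?

Energies are electronic, at B3LYP-D3(BJ)/def2-SVP in the gas phase, counted from the minimum at the reactant end of the path; how far a bond has come means the share made of its change in Wiberg bond order between the path's two ends. 32.1 kcal/mol up to the saddle point, +24.1 kcal/mol from end to end of the path. At the saddle point O4-C5 measures 2.22 Å (bond order 0.16) and C5-C3 measures 2.10 Å (bond order 0.33). 73%: so far, on the mean, the two breaking bonds have come at the saddle point; over 158 steps of the class, computed alike, the median is 69%, and the middle eight tenths run from 65% to 74%: this step lies at the upper edge of that span, within a point of its end. Halved at the median of their reaction energies, +18.8 kcal/mol, these steps show a median of 67% at the saddle points of the less uphill half and of 72% in the other half: in this class the bonds have come less far at the saddle points of the less uphill steps; this step is of the more uphill half. Its class beside two others computed alike, in the order of their median reaction energies; each gives that median and the median of how far the bonds have come at the saddle points: a 1,3-dipolar cycloaddition of a nitrile ylide to an alkyne, 46 steps: -91.5 kcal/mol, 16%; a 1,3-dipolar cycloaddition of a sulfine (a thiocarbonyl oxide) to an alkene, 299 steps: -30.6 kcal/mol, 37%; this step's class, 158 steps: +18.8 kcal/mol, 69%. Of every 100 steps of this step's class 78 have the bond in O4-C5's place further along at the saddle point, 0 the one in C5-C3's place, and in 22 the two are level or no call can be made; in this step O4-C5 is the further along. Eight of ten or more of the steps of this step's class keep within 5 points of its median; allow for as much on a next step of the class; less far the less uphill that next step is. At the more reliable ωB97M-V/def2-TZVP the median reaction energy for the 1,3-dipolar cycloaddition of a sulfine to an alkene would be about -27 kcal/mol in place of -30.6 kcal/mol.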